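What sits on the reacting atoms? The reaction as drawn is `CC(C)/[CH:3]=[S+:6]/[O-:7].Clc1cccc([C:4]#[CH:5])c1>>CC(C)[C@@H:3]1[S:6][O:7][CH:5]=[C:4]1c1cccc(Cl)c1`. In `CC(C)/[CH:3]=[S+:6]/[O-:7]` C3 carries an isopropyl group and one hydrogen and is doubly bonded to S6. S6 bears the formal positive charge, and O7, singly bonded to S6, bears the formal negative charge. In `[CH:5]#[C:4]c1cccc(Cl)c1` C4 carries a phenyl ring with a chlorine meta to the alkyne, C5 carries one hydrogen, and C4-C5 is a triple bond.

Which atom of one molecule joins which atom of the other? The product `CC(C)[C@@H:3]1[S:6][O:7][CH:5]=[C:4]1c1cccc(Cl)c1` has C3 joined to C4 and O7 joined to C5. The carbon with the isopropyl group and the carbon with the aryl ring are now bonded neighbours, and C5 with its hydrogen is bonded to O7.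

Which bonds change as drawn? Two bonds form in the same step, C3-C4 and O7-C5. C3-S6 drops to a single bond, and C4-C5 drops to a double bond. S6-O7 is drawn single on both sides. The bonds inside the isopropyl group and the aryl ring stand as they were.

What ring results? The product ring runs from C3 through S6, O7, C5 and C4 back to C3, which makes five ring atoms, with the isopropyl group on C3 and the aryl ring on C4. At the saddle point the reacting atoms form a ring of five atoms.

What becomes of the drawn charges and of C3? The product bears no formal charges: S6 and O7 each have two single bonds. C3 now carries four different groups, namely hydrogen, the isopropyl group, S6 and C4, and the product is drawn with one configuration there.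

Energies are electronic, at B3LYP-D3(BJ)/def2-SVP; the barrier is counted from the complex of the two partners; each number in a solvent rests on single points at the gas-phase geometries and is set against the gas phase; 0.5 kcal/mol or less counts as about the same. The calculation gives the step a barrier of 18.0 kcal/mol in the gas phase.

In acetonitrile the conductor-like model raises the barrier by 1.7 kcal/mol and SMD raises it by 1.1 kcal/mol. In toluene the conductor-like model raises the barrier by 0.9 kcal/mol and SMD raises it by 0.3 kcal/mol: the second counts as about the same as in the gas phase. Acetonitrile leaves the barrier 0.8 kcal/mol above where toluene leaves it, both in the conductor-like model.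

The charges are IAO charges. The labelled atoms are C3 with its isopropyl group, C4 with its aryl ring, C5 with its hydrogen, and S6 and O7: at them C3-C4 and O7-C5 form, C3-S6 drops to a single bond and C4-C5 drops to a double bond. Signs aside, the labelled atoms bear 0.48 e less charge at the transition state than at the reactant end of the path. Of every 100 steps computed alike whose labelled atoms bear over 0.10 e less charge, signs aside, at the transition state, acetonitrile in the conductor-like model lowers the barrier in 31, leaves it about the same in 35 and raises it in 34: this step is one of the 34 with the higher barrier; in SMD acetonitrile raises this step's barrier. A basis as small as def2-SVP describes oxidised sulfur poorly. B3LYP-D3(BJ)/def2-SVP puts this step's gas-phase barrier too low: on the same geometries ωB97M-V/def2-TZVP gives 26.2 kcal/mol.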